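Which bonds have to be made and broken in `C[C:1](=[O:4])[CH:5]=[C:2]=[O:10].Br[C:9]#[CH:7]>>C[c:1]1[o:4][c:9](Br)[cH:7][c:2](=[O:10])[cH:5]1`, and what sits at the atoms that react?

As drawn, from left to right, this step is a [4+2] cycloaddition of an alpha-oxoketene with an alkyne to a 4H-pyran-4-one.

O4-C9 and C2-C7 are the two bonds to be made, and no pair of atoms bonded on the left stands apart on the right. The left side holds two molecules. In the alpha-oxoketene, C1 is the ketone carbon, with its oxygen O4 and a methyl group, and C5 links it to the ketene carbon C2, which carries O10. The alkyne has bromine on C9 and hydrogen on C7. The right side holds one molecule, a ring of six atoms: O4, C1, C5, C2, C7 and C9. O4 is the ring oxygen, and O10 is the carbonyl oxygen on C2. O4-C1 drops to a single bond, C1-C5 rises to a double bond, and C5-C2 drops to a single bond. The C9-C7 triple bond becomes a double bond.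

The class is one in which two molecules become one; everything here is at B3LYP-D3(BJ)/def2-SVP in the gas phase, the geometries and harmonic frequencies too; for both reaction energies the reactant side's energy is taken off the product side's: a difference between the separate, relaxed molecules of the two sides. This step's reaction energy is -67.0 kcal/mol in electronic energy and -61.8 kcal/mol with zero-point energy: a correction of +5.2 kcal/mol. Zero-point energy is what vibrations hold even at absolute zero; where two molecules join, part of their translation and rotation turns into new vibrations, which add to the product side's zero-point energy. Class aside, over 22,029 computed steps in which two molecules become one, none larger than 28 non-hydrogen atoms, the correction has a median of +4.5 kcal/mol, and four in five lie between +3.4 kcal/mol and +5.6 kcal/mol; where no class is known, add 4.5 kcal/mol to the electronic reaction energy and keep a margin of 1.1 kcal/mol. That margin comes from the classes counted, most of them cycloadditions, and holds less often outside them. In this class by itself 277 steps are counted: a median correction of +5.6 kcal/mol, with four in five from +5.1 kcal/mol to +6.2 kcal/mol; the step told here stands inside that range. With the class known, add 5.6 kcal/mol to a further step's electronic reaction energy to get the one with zero-point energy, with a margin of 0.6 kcal/mol, that range's farthest reach from its median; neither margin says how accurate a reaction energy is at this level: each measures the spread of the correction. On this step the coarser rule gives -62.5 kcal/mol against -61.8 kcal/mol computed: 0.7 kcal/mol apart, inside the coarser rule's margin of 1.1 kcal/mol. The class's rule yields -67.0 kcal/mol plus 5.6 kcal/mol, that is -61.4 kcal/mol, and leaves 0.4 kcal/mol to the computed -61.8 kcal/mol: inside the class's margin of 0.6 kcal/mol; the nearer estimate is the class's.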